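`C[C:3](=O)[NH:6]/[CH:1]=[CH:5]\N`

Note to self on this step. Read the reactant from left to right: a methyl group on the carbonyl carbon C3, then N6 with one hydrogen, then C1, which is double-bonded to C5, and on C5 a free amino group. So the acetyl group sits on N6, N6 sits on one end of the carbon-carbon double bond, and the other end carries the amino group. C1 and C5 each hold one hydrogen. The step as drawn is `C[C:3](=O)[NH:6]/[CH:1]=[CH:5]\N>>C[C:3](=O)[CH:1]1[CH:5](N)[NH:6]1`.

In the product C3 sits on C1, so the acetyl group has moved from nitrogen to carbon. N6 is bonded to both C1 and C5, so a three-membered ring closes, and the amino group stays on C5. The carbonyl oxygen stays double-bonded to C3. The hydrogens on N6, C1 and C5 stay where they are, and the amino nitrogen carries no label at all. Reading the two sides against each other: C3-C1 forms, N6-C5 forms, N6-C3 breaks, and C1-C5 drops to a single bond. These changes belong to one step, and at the transition state the reacting atoms form a ring of four atoms.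

The forecaster reasoned from the structures alone. It expected a costly step because the conjugation around N6 and the double bond would be lost and a three-membered ring would be built in. It reasoned that the step would be strongly uphill and that this would push the transition state toward the product side, so it guessed a late transition state. The forecaster expected the acyl transfer to lead, with N6-C3 loosening as C3 slid toward C1. Only once the nitrogen had largely let go would it pivot onto C5 and close the ring. The forecaster concluded that the path would run in two stages behind a single barrier.

Now along the path, starting from the reactant end. What follows is electronic energy at B3LYP-D3(BJ)/def2-SVP in the gas phase wherever nothing else is named, with each barrier counted from the minimum at the reactant end of the path. Charges are IAO charges and bond orders are Wiberg bond orders in the IAO basis. Three things to keep an eye on in the molecule: the gap between C3 and C1, the gap between N6 and C5, and the length of N6-C3. At 25% of the stretch of the path in which the bonds change the electronic energy at B3LYP-D3(BJ)/def2-SVP in the gas phase is 22.2 kcal/mol above the minimum at the reactant end of the path, with C3-C1 at 2.26 Å (bond order 0.05), N6-C5 at 2.48 Å (0.03), N6-C3 at 1.43 Å (0.99).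

Where does the transition state lie? The transition state comes at 64% of the stretch of the path in which the bonds change. Next, the same three distances at that saddle point, each with its bond order beside it. At 64% of the stretch of the path in which the bonds change the electronic energy at B3LYP-D3(BJ)/def2-SVP in the gas phase is 85.5 kcal/mol above the minimum at the reactant end of the path, with C3-C1 at 1.60 Å (bond order 0.74), N6-C5 at 2.22 Å (0.20), N6-C3 at 1.53 Å (0.78). At 64% of that stretch the path is not yet at its end: the energy there lies 54.5 kcal/mol above the minimum at the product end of the path. The step as a whole has a reaction energy of 31.0 kcal/mol in electronic energy between the minima at the two ends of the path at B3LYP-D3(BJ)/def2-SVP in the gas phase.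

Where does that put the saddle point? The blind forecast that the transition state would be late does not hold: judged by how far the bond changes have come, the transition state is central.

How high is that saddle point? The climb to it comes out as a barrier in electronic energy above the minimum at the reactant end of the path at B3LYP-D3(BJ)/def2-SVP in the gas phase that comes to 85.5 kcal/mol. Beside it stands a barrier in electronic energy above the minimum at the reactant end of the path at ωB97M-V/def2-TZVP//B3LYP-D3(BJ)/def2-SVP in the gas phase that comes to 82.8 kcal/mol. The height, then: the blind forecast of 58.0 kcal/mol for the barrier in electronic energy above the minimum at the reactant end of the path at B3LYP-D3(BJ)/def2-SVP in the gas phase came out 27.5 kcal/mol too low.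

Do the bonds change together or one after the other? Along the path N6-C5 lags behind C3-C1, and along the path N6-C3 lags behind C3-C1. Bond by bond, C3-C1 reaches half of its change at 55% of the stretch of the path in which the bonds change, N6-C5 reaches half of its change at 78% of that stretch, and N6-C3 reaches half of its change at 72% of that stretch. For the pair of nitrogen bonds, the blind forecast that N6-C3 would change before N6-C5 along the path has the numbers leaning its way: they put N6-C3 ahead, though not by enough on every measure for a firm call. The forecast that the path would run in two stages does not hold: along the path the bonds change in one stage.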